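`C[c:4]1[n:2][cH:9][cH:5][n:11][n:1]1.CC/[CH:3]=[CH:6]/C>>CC[C@H:3]1[C@:4]2(C)[N:2]=[CH:9][C@@H:5]([N:11]=[N:1]2)[C@@H:6]1C`

`C[c:4]1[n:2][cH:9][cH:5][n:11][n:1]1.C/[CH:6]=[CH:3]/C=O>>C[C@@:4]12[N:2]=[CH:9][C@@H:5]([N:11]=[N:1]1)[C@H:6](C)[C@H:3]2C=O`

Taken from left to right as drawn, each of the two reactions is a Diels-Alder reaction of an azine with an alkene or allene.

The ethyl member carries an ethyl group on C3 where the formyl member carries a formyl group, and that is the single change between the two. The left-hand side of each member holds two molecules. One is common to both members: a six-membered ring of the carbons C4, C5 and C9 and the nitrogens N1, N2 and N11, with a methyl group on C4. The other is an open-chain alkene with the double bond C3-C6 and a methyl group on C6. The right-hand side of each member holds one bicyclic molecule, whose bridgeheads C4 and C5 are linked by three two-atom bridges: N2 and C9, N1 and N11, C3 and C6. Two bonds are new there: C4-C3 forms and C5-C6 forms. No link between two atoms is lost. C3-C6 drops to a single bond, as do C4-N1, C4-N2, N11-C5 and C9-C5. N1-N11 and N2-C9 each rise to a double bond. The changed group sits on C3, an atom whose bonds change. On the left-hand side C3 is one end of the double bond; on the right-hand side it is a bridge carbon bonded to C4 and C6. No atom of the group has a bond that changes.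

The reaction energies compared come from the single level B3LYP-D3(BJ)/def2-SVP, for the gas phase; either member's reaction energy is a difference between the separate, relaxed molecules of the two sides: right-hand side less left-hand side; the structures of reactants and products were optimised once, at B3LYP-D3(BJ)/def2-SVP, and their harmonic frequencies come from that level too; which member has the lower, that is the more negative, reaction energy is said only for differences above 1.0 kcal/mol; zero-point correction means adding, for each molecule, the energy that its harmonic vibrations keep at absolute zero.

In electronic energy the ethyl member shows a reaction energy of -13.3 kcal/mol, the formyl member one of -8.1 kcal/mol: a difference of 5.2 kcal/mol, and the ethyl member lies lower.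

In the zero-point-corrected energy the reaction energy of the ethyl member is -8.7 kcal/mol and that of the formyl member -4.0 kcal/mol; the two differ by 4.7 kcal/mol, with the ethyl member the lower.

Run the formyl member's reaction forwards and the ethyl member's backwards, on paper: the energy of that exchange is the formyl member's reaction energy less the ethyl member's.

From electronic energy to the zero-point-corrected energy, +4.6 kcal/mol is the shift of the ethyl member's reaction energy and +4.1 kcal/mol that of the formyl member's; with its sign, the difference is +5.2 kcal/mol before and +4.7 kcal/mol after the change, 0.5 kcal/mol apart.

In this class, where 319 pairs of 277 reactions are counted, the median sizes are 4.3 kcal/mol for the shift of a reaction energy and 0.3 kcal/mol for the change of a difference; in eight pairs out of ten the change stays at 0.6 kcal/mol or less; ranking is possible in electronic energy for 233 pairs: in the zero-point-corrected energy the ranking comes out the same in 214, opposite in none, too close to call in 19; this pair was itself counted for the class.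

In the case of one more pair from this class, no correction is applied: the difference in electronic energy is taken over in the zero-point-corrected energy, and eight times out of ten that misses by 0.6 kcal/mol or less; of the 233 ranked pairs the ranking survives in 214; single reaction energies are shifted at least twice as much, 4.3 kcal/mol against 0.3 kcal/mol in the median; whether the harmonic treatment is right in itself, these counts do not say.

Carried over unchanged, this pair's difference would be off by 0.5 kcal/mol, within the 0.6 kcal/mol allowed; the ethyl member stays the lower member, in electronic energy and in the zero-point-corrected energy.

How often such an estimate holds was counted on some computed cases of the class; for further cases it may hold less often.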